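`C[NH:8]/[CH:2]=[C:1](/N)[C:9]#N`

C1 carries an amino group and the cyano carbon C9, and C2 carries N8, the nitrogen of a methylamino group, all on one carbon-carbon double bond: `C[NH:8]/[CH:2]=[C:1](/N)[C:9]#N>>C[NH:8][C:9]#N.N[C:1]#[CH:2]`. A class here gathers steps in which the same bonds change; in this step a carbon-nitrogen bond forms, a carbon-carbon bond breaks, a carbon-nitrogen bond breaks and a carbon-carbon double bond becomes a triple bond; its fellow members are steps that start from one molecule, from a public data set, recomputed here. For the class it counts which bonds change and which of them share an atom, nothing else in the molecule; no member has more than 10 non-hydrogen atoms.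

The reactant is one open-chain molecule, with no ring as drawn. Besides N8, C2 has a single hydrogen, and N8 has a hydrogen of its own next to the methyl group. C9 is triple-bonded to its nitrogen. The double bond as drawn has N8 and C9 on the same side, with the amino group across from N8. One new bond forms and two break: N8-C9 forms, and N8-C2 and C1-C9 break. C1-C2 rises to a triple bond. At the saddle point the reacting atoms N8, C2, C1 and C9 form a ring of four atoms. The one molecule ends up as two. In one, the cyano group now sits on N8. In the other, the new triple bond joins C1, bearing the amino group, to C2, bearing its hydrogen.

On geometries from B3LYP-D3(BJ)/def2-SVP throughout: electronic energies in the gas phase, with barriers from the minimum at the reactant end of the path. Between B3LYP/def2-SVP and B3LYP-D3(BJ)/def2-SVP this step's barrier moves by -0.8 kcal/mol: from 87.8 kcal/mol to 87.0 kcal/mol. The class's own record, 56 steps computed alike: a median move of -0.1 kcal/mol, eight of ten from -1.1 kcal/mol to +0.5 kcal/mol: this step lies inside that span. The class's median move is small, -0.1 kcal/mol, so it is the allowance that counts; for a next step of this class computed alike, add the class's median to its barrier at B3LYP/def2-SVP and allow 1.0 kcal/mol either way for the barrier at B3LYP-D3(BJ)/def2-SVP: in the class itself that held for eight of ten or more of the steps. On this step itself the barrier at B3LYP/def2-SVP lies 0.8 kcal/mol from the one at B3LYP-D3(BJ)/def2-SVP; the median added brings it to 87.7 kcal/mol, 0.7 kcal/mol away: within the allowance. This step is one of the 56 steps counted.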